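`CO[c:7]1[cH:1][cH:2]o[cH:4]1.CC[CH:5]=[O:9]`

The methoxy group sits on C7 of the furan `CO[c:7]1[cH:1][cH:2]o[cH:4]1`, and the ring oxygen, which carries no label, is bonded to C2 and C4. C4 therefore stands between that oxygen and the methoxy-bearing C7, while C2 stands between the oxygen and C1. C1, C2 and C4 each carry one hydrogen; C7 carries none. In the Kekulé drawing of this five-membered ring, C2-C1 and C7-C4 are the double bonds, and C1 and C7 are joined by a single bond. The partner is propanal, `CC[CH:5]=[O:9]`: its aldehyde carbon C5 carries one hydrogen and an ethyl group, and a double bond joins C5 to the oxygen O9. The whole reaction is drawn as `CO[c:7]1[cH:1][cH:2]o[cH:4]1.CC[CH:5]=[O:9]>>CC[C@H:5]1[C@@H:2]2O[C@@H:4]([C:7](OC)=[CH:1]2)[O:9]1`. Two bonds form, C2-C5 and C4-O9: the aldehyde carbon attaches to the furan carbon next to C1, and the aldehyde oxygen attaches to the furan carbon next to C7. C2-C1 drops to a single bond, C7-C4 drops to a single bond, C1-C7 rises to a double bond, and C5-O9 drops to a single bond. Along the endo approach, the reacting atoms C2, C1, C7, C4, O9 and C5 form a ring of six atoms. The product `CC[C@H:5]1[C@@H:2]2O[C@@H:4]([C:7](OC)=[CH:1]2)[O:9]1` is a bridged bicycle with C2 and C4 as its bridgeheads. Three bridges link them: the furan oxygen, the two carbons C1 and C7, and the pair C5 and O9. The methoxy group stays on C7, now a carbon of the ring double bond. The ethyl group stays on C5, which is bonded to O9, C2 and one hydrogen. C4 now carries two oxygens, the furan oxygen and O9, together with C7 and its hydrogen. C2 carries the furan oxygen, C1, C5 and its hydrogen. As drawn, C2, C4 and C5 are the three stereocentres of the product. A card of this reaction's class is counted over 33 reactions that we have computed ourselves, each with a path that joins its two ends; each is, as drawn, a hetero-Diels-Alder reaction of a diene with a heterodienophile; all of them are computed here along the path that takes the endo approach, and pair a furan with an aliphatic aldehyde. A barrier counts from the separated molecules; all energies are electronic, at ωB97M-V/def2-TZVP//B3LYP-D3(BJ)/def2-SVP in the gas phase. Eight of ten barriers of the card lie between 14.3 kcal/mol and 28.6 kcal/mol; the median is 26.1 kcal/mol. With each member left out in turn, the median of the others misses its barrier by 4.6 kcal/mol on the mean and comes within two kcal/mol for 42% of them. Left out in its turn, this reaction is given 26.1 kcal/mol. The calculation gives a barrier of 26.4 kcal/mol. Among the card's barriers this one lies inside the span that holds eight of ten. At 0.3 kcal/mol too low, the estimate's miss is smaller than the card's mean error of 4.6 kcal/mol. At the saddle point, C2-C5: between 1.83 Å and 1.95 Å in eight of ten of the card's reactions, 1.88 Å by the card's estimate, 1.88 Å in the calculation; C4-O9: between 1.90 Å and 2.07 Å in eight of ten of the card's reactions, 1.97 Å by the card's estimate, 2.01 Å in the calculation. The saddle point is central, judged by how far the bond changes have come.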